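Let us start with what is drawn on the board. One partner is `CN[CH:7]([OH:9])[CH2:1]O`: C7 carries a hydroxyl group, O9 with H9 on it, a methylamino group, and the carbon C1, which is a methylene bearing a hydroxyl group of its own. The other partner is the small imine `[NH:5]=[CH2:8]`, a methylene C8 doubly bonded to N5. The products are `CN[CH:7]=[O:9]` and `O[CH2:1][CH2:8][NH2:5]`. Reading one side against the other, C1-C8 forms and N5-H9 forms, while C1-C7 breaks and H9-O9 breaks. C7-O9 rises to a double bond, and C8-N5 drops to a single bond. If we walk round H9, O9, C7, C1, C8 and N5, we see that the reacting atoms close a ring of six atoms at the transition state.

What would one say from the structures alone? The forecaster reasoned that the imine nitrogen is basic and the hydroxyl hydrogen acidic, so that the hydrogen should move from O9 to N5 as the easy, leading motion. It expected the cleavage of the carbon-carbon bond to come behind the loss of the oxygen-hydrogen bond and to decide the height of the barrier. The forecaster thought that the methylamino nitrogen would stabilise the forming carbonyl fragment and so ease the cleavage. It still expected the thermal breaking of a carbon-carbon sigma bond in a six-centre process to be costly. The forecaster concluded that a hydrogen moving ahead of the heavy atoms would give a path through one transition state but in two recognisable stages. It pictured that transition state as marked by the partly broken carbon-carbon bond, so that it should lie past the midpoint.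

Now we walk the path itself, and we need conventions. For what follows, energies are given in electronic energy at B3LYP-D3(BJ)/def2-SVP in the gas phase, unless something else is named, and a barrier is counted from the complex of the two partners. Also, bond orders are Wiberg bond orders in the IAO basis and charges are IAO charges.

We stop on the reactant side of the stretch and look at where H9 stands between O9 and N5, and at what C1 is doing between C7 and C8: at 25% of the stretch of the path in which the bonds change the electronic energy at B3LYP-D3(BJ)/def2-SVP in the gas phase is 38.4 kcal/mol above the complex of the two partners, with C1-C8 at 2.59 Å (bond order 0.06), N5-H9 at 1.43 Å (0.28), C1-C7 at 2.01 Å (0.71), H9-O9 at 1.05 Å (0.60).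

Where is the top? In the calculation, the transition state comes at 36% of the stretch of the path in which the bonds change. The climb to it comes out as a barrier in electronic energy above the complex of the two partners at B3LYP-D3(BJ)/def2-SVP in the gas phase that comes to 47.7 kcal/mol. Single points on the same geometries yield a barrier in electronic energy above the complex of the two partners at ωB97M-V/def2-TZVP//B3LYP-D3(BJ)/def2-SVP in the gas phase that comes to 57.0 kcal/mol. On the height, the blind forecast of 42.0 kcal/mol for the barrier in electronic energy above the complex of the two partners at B3LYP-D3(BJ)/def2-SVP in the gas phase lies 5.7 kcal/mol under the calculated value. As to where the saddle point lies, the blind forecast that the transition state would be late does not hold: judged by how far the bond changes have come, the transition state is central.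

Next we go over to the product side and look at the same four distances again, with an eye on C1 and its two carbon neighbours: at 74% of the stretch of the path in which the bonds change the electronic energy at B3LYP-D3(BJ)/def2-SVP in the gas phase is 14.6 kcal/mol above the complex of the two partners, with C1-C8 at 2.10 Å (bond order 0.74), N5-H9 at 1.02 Å (0.85), C1-C7 at 2.55 Å (0.04), H9-O9 at 1.79 Å (0.06).

Which of the bonds can be put in sequence? For the two new bonds, along the path C1-C8 lags behind N5-H9. The blind forecast that H9-O9 would change before C1-C7 along the path stays open: the calculation does not settle it. Concerning the shape of the path as a whole, the forecast that the path would run in two stages does not hold: along the path the bonds change in one stage.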